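`N#C[C:1]#[N+:6][O-:7].COC(=O)[C:9](Cl)=[CH2:4]`

Let us start at the board with the bonds that have to be made: C1-C4 forms and O7-C9 forms, and nothing breaks outright. The two partners are `N#C[C:1]#[N+:6][O-:7]`, where C1 carries a cyano group and is joined through N6 to the terminal oxygen O7, and `COC(=O)[C:9](Cl)=[CH2:4]`, where C4 is the methylene end and C9 bears both the chlorine and the methyl ester group. Joining the ends in this way gives `COC(=O)[C@:9]1(Cl)[O:7][N:6]=[C:1](C#N)[CH2:4]1`, a ring of five atoms as drawn. Within it, C4-C9 drops to a single bond, and C1-N6 drops to a double bond.

At the transition state the reacting atoms form a ring of five atoms, with the ester carbonyl group s-cis to the reacting C4-C9 double bond.

So we have some questions to write in the corner. Where on the path does the transition state lie? How high is it? And do the two new bonds close as a pair, or one after the other?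

We need conventions for what comes now. On energies: what follows is electronic energy at B3LYP-D3(BJ)/def2-SVP in the gas phase wherever nothing else is named, with each barrier counted from the complex of the two partners. On bonding: the bond orders are of Wiberg's kind, in the IAO basis.

Now we walk along the path from the reactant end and stop at the top. What we want to look at there is the pair of gaps, carbon to carbon on one side and oxygen to carbon on the other. In the calculation, 24% into the stretch of the path in which the bonds change, the electronic energy at B3LYP-D3(BJ)/def2-SVP in the gas phase stands at 14.7 kcal/mol above the complex of the two partners; C1-C4 is 2.15 Å long (bond order 0.31), O7-C9 is 2.51 Å long (0.15). For the location of the saddle point, the transition state lies at 24% of the stretch of the path in which the bonds change.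

That point gives us the height. The climb comes out as a barrier of 14.7 kcal/mol in electronic energy above the complex of the two partners at B3LYP-D3(BJ)/def2-SVP in the gas phase. A single point on the same geometry yields a barrier of 16.7 kcal/mol in electronic energy above the complex of the two partners at ωB97M-V/def2-TZVP//B3LYP-D3(BJ)/def2-SVP in the gas phase.

Next is the question of sequence. The two gaps at the top are there for everybody to read, and we can also ask where on the path each bond passes the midpoint of its own change. The computed bond orders say that C1-C4 reaches half of its change at 34% of the stretch of the path in which the bonds change, and that O7-C9 reaches half of its change at 64% of that stretch. As for the sequence itself, along the path C1-C4 changes before O7-C9. On the number of stages, along the path the bonds change in one stage.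

What remains is the product end. There we look at the same two contacts again, now as members of the ring, and at where the energy stands once the ring is closed. Close to the end of the stretch, 97% into the stretch of the path in which the bonds change, the electronic energy at B3LYP-D3(BJ)/def2-SVP in the gas phase stands at 27.5 kcal/mol below the complex of the two partners; C1-C4 is 1.51 Å long (bond order 0.98), O7-C9 is 1.57 Å long (0.83).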